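The groups on the reacting atoms can be read from the reaction as drawn: `N=[C:9]=[CH2:8].[H]/N=C(/N)[C:7](=O)[CH3:3]>>[H]/N=[C:9](/[CH2:8][C:7](=O)/C(N)=N\[H])[CH3:3]`. Its class: steps of two public data sets, computed anew, in which bonds between the same elements form, break and change their order in the same pattern. The ketenimine `[CH2:8]=[C:9]=N` is a chain of three atoms. C8 is its methylene end, bearing two hydrogens and doubly bonded to C9. C9 is the central carbon; it bears no hydrogen and has a further double bond, to a nitrogen that carries one hydrogen. The other molecule, `[H]/N=C(/N)[C:7]([CH3:3])=O`, is a ketone. C7 is its carbonyl carbon, doubly bonded to oxygen, with two further neighbours. One is the methyl carbon C3, which carries three hydrogens. The other is the carbon of an amidine group, which bears an amino group and an imino group with one hydrogen on its nitrogen. None of the bonds of the amidine group changes in this step, and the carbonyl double bond at C7 and the double bond from C9 to nitrogen stand on both sides of the reaction. Two bonds form and one breaks. C3-C7 breaks, C3-C9 forms and C8-C7 forms, all in the same step, and C8-C9 drops to a single bond. The reacting atoms C3, C7, C8 and C9 form a ring of four atoms at the saddle point. In the product `[H]/N=[C:9](\[CH3:3])[CH2:8][C:7](=O)/C(N)=N\[H]`, C7 bears the methylene carbon C8 where the methyl group stood, and C9 is an imine carbon bearing C3, C8 and the nitrogen with its hydrogen. Geometries from B3LYP-D3(BJ)/def2-SVP; on them electronic energies in the gas phase, barriers from the separated molecules. 61.8 kcal/mol at B3LYP/def2-SVP, 55.1 kcal/mol at B3LYP-D3(BJ)/def2-SVP: this step's barrier moves by -6.7 kcal/mol between the two. Its class, 189 steps computed alike, has a median of -7.1 kcal/mol for that change, with eight of ten from -8.6 kcal/mol to -5.6 kcal/mol: this step lies inside that span. What to allow for on a next step of this class computed alike: 1.5 kcal/mol around the barrier at B3LYP/def2-SVP with the class's median added, as in eight of ten or more of these steps. For this step too the sum came within the allowance: 54.7 kcal/mol, 0.4 kcal/mol from its barrier at B3LYP-D3(BJ)/def2-SVP; without the median added the miss is 6.7 kcal/mol; this step is one of the 189 steps counted.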